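Start with the rings: a benzene ring bearing a trifluoromethyl group is joined through an ether oxygen to a second benzene ring, which is bonded to an oxadiazole ring, and that ring is bonded to a pyrazole ring. An amide links the pyrazole to a pyridine ring. You asked how that amide turns and what the turn costs.

`c1(Oc2ccc(cc2)-c2noc([n:1]2)-c2n[nH][cH:2][c:10]2[NH:5][C:7](=[O:4])[c:6]2[cH:3]ccc[n:9]2)ccc(C(F)(F)F)cc1`

N5 carries H5 and the pyrazole carbon C10, and C7 carries O4 and the pyridine carbon C6, which is bonded to the ring nitrogen N9. The moving part is C7-N5. The step is a turn about the carbon-nitrogen bond in an N-aryl amide. Keep O4, H5 and C10 in view, along with the ring nitrogens N1 and N9. A forecast from the drawing alone comes first, and the calculation follows it. The source of both energies and geometries is OrbMol v2, a neural network potential.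

The forecaster read the axis as the amide bond of a secondary amide and saw that H5 began on the side of O4, which pushed C10 toward the pyridine ring. That was the unusual cis form, and the forecaster judged that it forced the pyrazole to twist and gave up some conjugation, while the finish put C10 beside O4 in the normal arrangement, making the motion look strongly downhill. The end form seemed to gain still further, as H5 could reach N9 and keep its contact with N1, the hydrogen on C2 could lie by O4, and the system could stay nearly flat. At the top, the forecaster pictured the nitrogen lone pair leaving the carbonyl and N5 going pyramidal. The heteroaryl ring already shared part of that lone pair, which cut the cost, while the lost hydrogen bonds added to it, and the climb began from the strained form. The axis was expected to stretch as it lost its partial double-bond character.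

Energies are gas-phase electronic energy, measured from the first minimum. The calculation gives a 13.9 kcal/mol barrier and 20.6 kcal/mol for the reverse step. The barrier comes from one starting conformer. The guess of 12.0 kcal/mol for the barrier ended up 1.9 kcal/mol too low. The second minimum sits 6.7 kcal/mol below the first. The guess for the end minus the start, -7.0 kcal/mol, lay 0.3 kcal/mol too low.

Now follow the atoms through the turn. H5 and C10 trade places: H5 is on the side of O4 at the outset, C10 at the finish. The torsion angle O4-C7-N5-H5 passes from about 10° through 67° at the top to about 170°. The dihedral angle O4-C7-N5-C10 goes from about -165° at the outset to -62° at the top and to about 20° at the finish. At the top both groups on N5 lean toward O4, one on each face of the carbonyl plane.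

Then look at the bond that turns. C7-N5 runs from 1.37 Å at the outset to 1.43 Å at the top and to 1.37 Å at the finish. For the axis at the saddle point the guess came to 1.44 Å, 0.01 Å too long. C7-O4 is 1.22 Å at the outset, 1.20 Å at the top and 1.21 Å at the finish. At the top the angle sum at N5 comes to about 340°; it is 360° at the outset and 351° at the finish. Just one of the two paths over the top was computed.

Look next at the two ring nitrogens that H5 can reach. At the top H5···N1 stands at 2.2 Å; it is 2.2 Å at the outset and 3.1 Å at the finish. The guess that H5 would keep its contact with N1 in the end form did not hold in this calculation. The distance H5···N9 is 3.8 Å at the outset, 3.5 Å at the top and 2.2 Å at the finish.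

The rings on either side of the amide join in. A turn about N5-C10 comes with the motion. The departure from flat about N5-C10 is about 15° at the outset, about 45° at the top and about 65° at the finish. The pyrazole is thus more twisted at the finish than at the outset, against the guess that it would start twisted and end nearly flat. A turn about C7-C6 comes with the motion. The twist about C7-C6 (zero when flat) moves from about 40° through about 15° at the top to about 0°.

All of these numbers trace back to the same source. The potential was fitted to ωB97M-V in def2-TZVPD.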